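Notes to self on `C/[CH:4]=[CH:9]/[CH:8]=[CH:3]/Cl.FC(F)(F)[CH:2]=[O:6]>>C[C@H:4]1[CH:9]=[CH:8][C@@H:3](Cl)[O:6][C@H:2]1C(F)(F)F`. Read the groups off first. In the diene `C/[CH:4]=[CH:9]/[CH:8]=[CH:3]/Cl` a methyl group sits on C4 and a chlorine on C3, the two ends of the four-carbon chain. In `[O:6]=[CH:2]C(F)(F)F` the carbonyl carbon C2 carries the trifluoromethyl group and is double-bonded to O6. The new bonds are C4-C2 and C3-O6, and the product `C[C@H]1C=C[C@@H](Cl)O[C@H]1C(F)(F)F` is a six-membered ring with one oxygen. The transition state is endo, its reacting atoms in a ring of six.

The forecaster reasoned that the trifluoromethyl group makes C2 strongly electrophilic. It reasoned that the methyl group pushes the diene's density toward C4, so the pairing of the two partners should be a good one, but that premise is probably mistaken, as a methyl on C4 usually pushes the pi density toward the far end, C3. It expected some cost from the fluorinated group lying near the diene, and it still expected an activated cycloaddition. For the reaction energy the forecaster argued that two pi bonds are traded for two sigma bonds. It thought that aldehydes give back less than all-carbon partners, so the step should be clearly exothermic.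

Convention before any number: what follows is electronic energy at ωB97M-V/def2-TZVP on geometries from B3LYP-D3(BJ)/def2-SVP in the gas phase wherever nothing else is named, with each barrier counted from the separated molecules. The saddle point then stands for a 17.3 kcal/mol barrier in electronic energy above the separated molecules at ωB97M-V/def2-TZVP//B3LYP-D3(BJ)/def2-SVP in the gas phase. On the barrier height, the blind forecast of 21.0 kcal/mol for the barrier in electronic energy above the separated molecules at ωB97M-V/def2-TZVP//B3LYP-D3(BJ)/def2-SVP in the gas phase lies 3.7 kcal/mol over the calculated value. The two sides of the equation are linked by a reaction energy in electronic energy between the separate, relaxed molecules of the two sides at ωB97M-V/def2-TZVP//B3LYP-D3(BJ)/def2-SVP in the gas phase that comes to -32.9 kcal/mol. The blind forecast of -19.0 kcal/mol for the reaction energy in electronic energy between the separate, relaxed molecules of the two sides at ωB97M-V/def2-TZVP//B3LYP-D3(BJ)/def2-SVP in the gas phase lies 13.9 kcal/mol over the calculated value.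

Now the kinds of energy, same saddle point throughout. With vibrations at their lowest level included, the calculation has a 19.4 kcal/mol barrier in electronic energy with zero-point energy above the separated molecules at ωB97M-V/def2-TZVP//B3LYP-D3(BJ)/def2-SVP in the gas phase. The enthalpy of activation is the enthalpy of the transition state minus that of the starting point, thermal energy content included. Here that means an 18.3 kcal/mol barrier in enthalpy above the separated molecules at ωB97M-V/def2-TZVP//B3LYP-D3(BJ)/def2-SVP in the gas phase. The harmonic free energy comes next, as a 33.3 kcal/mol barrier in free energy (harmonic, 1 atm) above the separated molecules at ωB97M-V/def2-TZVP//B3LYP-D3(BJ)/def2-SVP in the gas phase. Changing both the treatment of the low modes and the standard state leaves a 31.9 kcal/mol barrier in free energy (low modes after Grimme, 1 M) above the separated molecules at ωB97M-V/def2-TZVP//B3LYP-D3(BJ)/def2-SVP in the gas phase.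

Second question: from where to count. Starting at the complex, the computed value is an 18.4 kcal/mol barrier in electronic energy above the complex of the two partners at ωB97M-V/def2-TZVP//B3LYP-D3(BJ)/def2-SVP in the gas phase. For the free energy from that same zero I note a 21.8 kcal/mol barrier in free energy (low modes after Grimme, 1 M) above the complex of the two partners at ωB97M-V/def2-TZVP//B3LYP-D3(BJ)/def2-SVP in the gas phase.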